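The bonds to be made in `CC[N+:3](=[CH2:1])[O-:9].N#CC[CH:2]=[CH2:6]>>CC[N:3]1[CH2:1][CH2:6][C@H:2](CC#N)[O:9]1` are C1-C6 and O9-C2; C1-N3 drops to a single bond, and C6-C2 drops to a single bond. The step drawn here, read from left to right, is a 1,3-dipolar cycloaddition of a nitrone to an alkene. The nitrone on the left has C1 as a methylene end, double-bonded to N3; N3 carries the formal positive charge and an ethyl group, and O9, singly bonded to N3, carries the formal negative charge. Its partner is a terminal alkene: C6 is the methylene end, and C2 bears one hydrogen and a cyanomethyl group, whose cyano group lies at the end of that chain. The new bonds join C1, the carbon of the nitrone, to the methylene end C6, and O9 to C2, the carbon bearing the cyanomethyl group. The product on the right is one neutral molecule with a saturated ring of five atoms, running N3, C1, C6, C2, O9 and back to N3, which holds one nitrogen and one oxygen side by side. In that ring, C2 is a stereocentre, drawn with one defined configuration. All energies are electronic energies in the gas phase; by reaction energy is meant the difference between the separate, relaxed molecules of the two sides; the geometries come from B3LYP-D3(BJ)/def2-SVP and stay the same at both levels. This step's reaction energy reads -33.5 kcal/mol at B3LYP-D3(BJ)/def2-SVP and -36.4 kcal/mol at ωB97M-V/def2-TZVP; that is a shift of -2.9 kcal/mol. Over 482 counted steps of this class, the shift has a median of -3.8 kcal/mol, eight of ten from -6.0 kcal/mol to -2.4 kcal/mol; this step, one of those counted, lies inside that span. For a further step in this class, the class's rule gives that step's reaction energy at ωB97M-V/def2-TZVP as the one at B3LYP-D3(BJ)/def2-SVP less 3.8 kcal/mol, allowing 2.2 kcal/mol (how far that span reaches from its median); the margin is on the shift between the two levels alone, not on how accurate either level is. Worked on this step, -33.5 kcal/mol less 3.8 kcal/mol makes -37.3 kcal/mol, where ωB97M-V/def2-TZVP gives -36.4 kcal/mol, 0.9 kcal/mol away, inside the margin.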